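`c1cncc([C@@H:2]([CH:4]=[CH2:1])[O:6][C:3]#[N:7])c1`

As the group on C2 is varied across five members of one rearrangement, which quantity at the transition state goes along with the barrier? The answer has to begin with what the members share. Each reactant carries a cyanate unit on C2, with O6 bound to C3 and C3 triple-bonded to N7, and C2 also bears the vinyl unit of C4 and C1. In every member N7-C1 forms and O6-C2 breaks in the same step, and the reacting atoms form a ring of six atoms at the transition state: C1, C4, C2, O6, C3 and N7. Around that ring the drawn bonds shift as well: C2-C4 rises to a double bond, C4-C1 drops to a single bond, C3-O6 rises to a double bond, and N7-C3 goes from a triple to a double bond. The 3-pyridyl member displays the whole change, with labels that serve for all five: `c1cncc([C@@H:2]([CH:4]=[CH2:1])[O:6][C:3]#[N:7])c1>>c1cncc(/[CH:2]=[CH:4]/[CH2:1][N:7]=[C:3]=[O:6])c1`.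

What differs stands outside the ring of reacting atoms, yet it is bonded directly to one of them: C2, the carbon that loses O6 and ends up in the new double bond to C4. Read as drawn, the five fall into three groups. In the 3-pyridyl member, `[CH2:1]=[CH:4][C@@H:2]([O:6][C:3]#[N:7])c1cccnc1`, and the 4-cyanophenyl member, `[CH2:1]=[CH:4][C@H:2]([O:6][C:3]#[N:7])c1ccc(C#N)cc1`, C2 is bonded to a carbon of a six-membered ring; the one ring holds a nitrogen, the other carries a cyano group. In the trimethylsilyl member, `[CH2:1]=[CH:4][C@H:2]([O:6][C:3]#[N:7])[Si](C)(C)C`, and the (trimethylsilyl)methyl member, `[CH2:1]=[CH:4][C@H:2](C[Si](C)(C)C)[O:6][C:3]#[N:7]`, the group contains silicon, bonded to C2 in the one and separated from C2 by a methylene carbon in the other. The remaining member, `[CH2:1]=[CH:4][C@H:2]([O:6][C:3]#[N:7])C1OCCO1`, stands alone: C2 is bonded to a ring carbon that carries oxygen on both sides.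

How high is the barrier in each? Throughout, energies are given in electronic energy at ωB97M-V/def2-TZVP//B3LYP-D3(BJ)/def2-SVP in the gas phase, unless something else is named, and a barrier is counted from the minimum at the reactant end of the path. In the calculation, the barrier in electronic energy above the minimum at the reactant end of the path at ωB97M-V/def2-TZVP//B3LYP-D3(BJ)/def2-SVP in the gas phase for the trimethylsilyl member, 16.2 kcal/mol, is higher than that for the 3-pyridyl member, 14.8 kcal/mol. Beside these two stands a barrier for the 4-cyanophenyl member of 15.5 kcal/mol in electronic energy above the minimum at the reactant end of the path at ωB97M-V/def2-TZVP//B3LYP-D3(BJ)/def2-SVP in the gas phase. The same set of saddle points includes a barrier for the (trimethylsilyl)methyl member of 15.4 kcal/mol in electronic energy above the minimum at the reactant end of the path at ωB97M-V/def2-TZVP//B3LYP-D3(BJ)/def2-SVP in the gas phase. The highest barrier in electronic energy above the minimum at the reactant end of the path at ωB97M-V/def2-TZVP//B3LYP-D3(BJ)/def2-SVP in the gas phase in the series is 18.9 kcal/mol, for the 1,3-dioxolan-2-yl member. Across the set the computed values span a range of 4.1 kcal/mol between the lowest and the highest value of the barrier in electronic energy above the minimum at the reactant end of the path at ωB97M-V/def2-TZVP//B3LYP-D3(BJ)/def2-SVP in the gas phase in the series.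

With the heights in hand, attention turns to the saddle points themselves. Bond orders are Wiberg bond orders in the IAO basis and charges are IAO charges, at B3LYP-D3(BJ)/def2-SVP. Where on the path do they lie? The transition state is early in all five members. Of the bond that forms and the bond that breaks, which has come further? At the transition state of the 3-pyridyl member, O6-C2 is further along than N7-C1. Turning to the member with the ring oxygens, O6-C2 is further along than N7-C1 at the transition state of the 1,3-dioxolan-2-yl member.

How long is the forming bond N7-C1 at the transition state in each member? In rising order of the length of N7-C1 at the transition state: the 1,3-dioxolan-2-yl member, 2.47 Å; the (trimethylsilyl)methyl member, 2.54 Å, and the trimethylsilyl member, 2.54 Å, about the same; the 3-pyridyl member, 2.66 Å, and the 4-cyanophenyl member, 2.66 Å, about the same. Does that distance go along with the barrier?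

Among the five members, in every pair that differs in both, the lower barrier in electronic energy above the minimum at the reactant end of the path at ωB97M-V/def2-TZVP//B3LYP-D3(BJ)/def2-SVP in the gas phase goes with the longer N7-C1 distance at the transition state.

The bond that breaks is O6-C2, and its length at the transition state is the next quantity. The optimised structures have O6-C2 at 1.99 Å at the transition state of the 3-pyridyl member, O6-C2 at 1.98 Å at the transition state of the 4-cyanophenyl member and O6-C2 at 2.02 Å at the transition state of the trimethylsilyl member. Beside these stand O6-C2 at 2.03 Å at the transition state of the 1,3-dioxolan-2-yl member and O6-C2 at 2.06 Å at the transition state of the (trimethylsilyl)methyl member.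

Now the reaction energies. In rising order of the reaction energy in electronic energy between the minima at the two ends of the path at ωB97M-V/def2-TZVP//B3LYP-D3(BJ)/def2-SVP in the gas phase: the 4-cyanophenyl member, -29.3 kcal/mol, and the 3-pyridyl member, -29.0 kcal/mol, and the trimethylsilyl member, -28.3 kcal/mol, about the same; the 1,3-dioxolan-2-yl member, -25.7 kcal/mol, and the (trimethylsilyl)methyl member, -24.8 kcal/mol, about the same.

The remaining place to look is C2 itself, the atom that carries the varied group. The calculation places -0.23 e on C2 at the transition state of the trimethylsilyl member, 0.04 e on C2 at the transition state of the 3-pyridyl member and 0.04 e on C2 at the transition state of the 4-cyanophenyl member. The remaining two members have 0.06 e on C2 at the transition state of the (trimethylsilyl)methyl member and 0.02 e on C2 at the transition state of the 1,3-dioxolan-2-yl member.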